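What has to change, bond by bond, in `CCC[C@@H:4]([CH2:5]C)[N+:9](C)(C)[O-:6]>>CCC/[CH:4]=[CH:5]/C.C[N:9](C)[OH:6]`?

The step drawn here, read from left to right, is a Cope elimination.

Three bonds are drawn as changing: H5-O6 forms, H5-C5 breaks and C4-N9 breaks. The reactant is an amine oxide. N9 bears a formal positive charge and carries two methyl groups, O6 and the carbon C4, while O6 bears the formal negative charge. C4 is a stereocentre as drawn, and beside N9 and its own hydrogen it holds a propyl chain and C5. C5 is the methylene carbon of an ethyl group on C4, with H5 as one of its two hydrogens and a methyl group as its other carbon neighbour. H5 passes from C5 to O6. C5-C4 rises to a double bond. The alkene product is a hexene, with the propyl chain on C4 and the methyl group on C5 drawn trans across that double bond. The second product is a neutral hydroxylamine, with the former H5 on O6 and no formal charge at N9 or O6.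

One level serves throughout, B3LYP-D3(BJ)/def2-SVP, and the energies are electronic; each barrier stands above the reactant at its lowest located minimum; nothing was optimised in a solvent model: the gas-phase geometries are kept, and the energy in such a model is computed on them as they are.

From a conductor-like polarizable continuum model of acetonitrile to the SMD (solvation model based on density) continuum model of acetonitrile this step's barrier goes from 21.2 kcal/mol to 19.8 kcal/mol; the shift with the change of model is -1.4 kcal/mol.

Across the 77 steps counted in this class, the median shift of the barrier is -1.2 kcal/mol; eight of ten lie between -1.6 kcal/mol and -0.8 kcal/mol; this step belongs to those counted and lies within that span.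

With a further step of the class in view, its barrier in the conductor-like model of acetonitrile less 1.2 kcal/mol stands for the one in the SMD model of acetonitrile; the margin that goes with the estimate is 0.4 kcal/mol, the farthest that the span runs from its median; the margin is on the shift alone, not on how true either model is.

With this step's own numbers the rule reads 21.2 kcal/mol less 1.2 kcal/mol, or 20.0 kcal/mol; computed in the SMD model of acetonitrile, the barrier is 19.8 kcal/mol, so that 0.2 kcal/mol lies between the two, inside the margin; had nothing been taken off, 1.4 kcal/mol would lie between the two. On the same geometries the more reliable ωB97M-V/def2-TZVP puts this step's gas-phase barrier 10.3 kcal/mol higher than B3LYP-D3(BJ)/def2-SVP does.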